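The reaction `Cc1ccc(/[CH:3]=[CH:9]/[CH2:2][O:8][CH:5]=[CH2:1])cc1>>Cc1ccc([C@@H:3]([CH2:1][CH:5]=[O:8])[CH:9]=[CH2:2])cc1` asks for one new bond and costs one old bond. C1-C3 forms between the vinyl end of the enol ether and the carbon that carries the tolyl ring. O8-C2 breaks, which frees the oxygen from its methylene carbon.

What becomes of the four bonds in between? They can be read off the drawn structures. C5-O8 rises to a double bond, giving the aldehyde of `[CH2:2]=[CH:9][C@H:3]([CH2:1][CH:5]=[O:8])c1ccc(C)cc1`. C2-C9 rises to a double bond, giving the new vinyl group. C1-C5 drops to a single bond. C9-C3 drops to a single bond. All six changes belong to the same step, and the starting ether `C=COC/C=C/c1ccc(C)cc1` holds all six atoms in one chain.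

What shape do these atoms take at the saddle point? The reacting atoms C1, C5, O8, C2, C9 and C3 form a ring of six atoms, and the calculation finds it as a boat.

How high does this saddle point lie? A height needs a convention, which comes here in one sentence: what follows is electronic energy at ωB97M-V/def2-TZVP on geometries from B3LYP-D3(BJ)/def2-SVP in the gas phase wherever nothing else is named, with each barrier counted from the reactant at its lowest located minimum. Under that convention the climb to the boat comes out as a 37.4 kcal/mol barrier in electronic energy above the reactant at its lowest located minimum at ωB97M-V/def2-TZVP//B3LYP-D3(BJ)/def2-SVP in the gas phase.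

From where else can the same saddle point be counted? Following the path back from the top ends in a minimum of its own, and from that starting point the computed value is a 36.8 kcal/mol barrier in electronic energy above the minimum at the reactant end of the path at ωB97M-V/def2-TZVP//B3LYP-D3(BJ)/def2-SVP in the gas phase.

What do other levels make of the same geometries? Side by side, on the geometries optimised at B3LYP-D3(BJ)/def2-SVP, the saddle point's and those of the minima on both sides, the barrier in electronic energy above the reactant at its lowest located minimum in the gas phase comes to 30.9 kcal/mol at B3LYP-D3(BJ)/def2-SVP, 38.1 kcal/mol at M06-2X/6-311+G(d,p), 33.0 kcal/mol at PBE0-D3(BJ)/def2-TZVP and 37.4 kcal/mol at ωB97M-V/def2-TZVP.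

How does each stand against the level that supplied the geometries? For one of them, set against B3LYP-D3(BJ)/def2-SVP, M06-2X/6-311+G(d,p)//B3LYP-D3(BJ)/def2-SVP raises the barrier, counted from the reactant at its lowest located minimum, by 7.2 kcal/mol, both in electronic energy in the gas phase. For another, set against B3LYP-D3(BJ)/def2-SVP, PBE0-D3(BJ)/def2-TZVP//B3LYP-D3(BJ)/def2-SVP raises the barrier, counted from the reactant at its lowest located minimum, by 2.1 kcal/mol, both in electronic energy in the gas phase.

What does a surrounding medium do to the barrier? In one case, going from the gas phase to a conductor-like polarizable continuum model of acetonitrile at B3LYP-D3(BJ)/def2-SVP, in electronic energy, lowers the barrier, counted from the reactant at its lowest located minimum, by 1.8 kcal/mol. In a second case, going from the gas phase to the SMD (solvation model based on density) continuum model of acetonitrile at B3LYP-D3(BJ)/def2-SVP, in electronic energy, lowers the barrier, counted from the reactant at its lowest located minimum, by 1.1 kcal/mol.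

And what of a second solvent? In a third case, going from the gas phase to a conductor-like polarizable continuum model of toluene at B3LYP-D3(BJ)/def2-SVP, in electronic energy, moves the barrier, counted from the reactant at its lowest located minimum, by 1.0 kcal/mol, which counts as about the same. In the fourth, going from the gas phase to the SMD (solvation model based on density) continuum model of toluene at B3LYP-D3(BJ)/def2-SVP, in electronic energy, moves the barrier, counted from the reactant at its lowest located minimum, by 0.6 kcal/mol, which counts as about the same.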